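At the reactant end of the path stand `[CH2-]/[N+](C)=C/C(C)=O` and `C=COC(=O)OC`, and the whole change as drawn is `C/[N+:7]([CH2-:1])=[CH:6]\[C:8](C)=O.COC(=O)O[CH:9]=[CH2:5]>>COC(=O)O[C@@H:9]1[C@H:6]([C:8](C)=O)[N:7](C)[CH2:1][CH2:5]1`. As drawn, from left to right, this step is a 1,3-dipolar cycloaddition of an azomethine ylide to an alkene. In the azomethine ylide, N7 bears the formal positive charge, a methyl group and the methylene carbon C1, which carries the formal negative charge; N7 is also double-bonded to C6, and C6 holds the carbonyl carbon C8 of an acetyl group. In the alkene, C9 and C5 are joined by a double bond; C5 is a terminal methylene carbon, and C9 carries the oxygen of the methoxycarbonyloxy group. Two bonds form, C6-C9 and C1-C5, and C9-C5 and C6-N7 drop to single bonds. C1-N7 and C6-C8 are drawn as single bonds on both sides. The product `COC(=O)O[C@H:9]1[CH2:5][CH2:1][N:7](C)[C@H:6]1[C:8](C)=O` holds a five-membered ring of four carbons and one nitrogen. In that ring, C9 bears the methoxycarbonyloxy group, C6 bears the acetyl group, and C1 and C5 are the two methylene carbons. Both formal charges are gone, and N7 is a neutral nitrogen joined to C1, C6 and its methyl group.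

Unless something else is named, barriers are counted from the complex of the two partners and given in electronic energy, in the gas phase, at B3LYP-D3(BJ)/def2-SVP. Bond orders are Wiberg bond orders in the IAO basis and charges are IAO charges. The pairs to look at are C6 with C9 and C1 with C5. 1% of the way along the stretch of the path in which the bonds change, the electronic energy at B3LYP-D3(BJ)/def2-SVP in the gas phase lies 2.9 kcal/mol above the complex of the two partners; C6-C9 measures 2.83 Å (bond order 0.06), C1-C5 measures 2.71 Å (0.08). The path has a single stage. The transition state on this path has the endo shape, with the acetyl carbonyl group s-cis to the reacting C6-N7 double bond.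

Where does the transition state lie? 38% of the stretch of the path in which the bonds change lies before the transition state. How high does it stand? The calculation gives a barrier of 9.2 kcal/mol in electronic energy above the complex of the two partners at B3LYP-D3(BJ)/def2-SVP in the gas phase. Beside it stands a barrier of 11.5 kcal/mol in electronic energy above the complex of the two partners at ωB97M-V/def2-TZVP//B3LYP-D3(BJ)/def2-SVP in the gas phase. How far have the bond changes come at the transition state? Judged by how far the bond changes have come at the transition state, 32% on average (under 40% early, over 60% late), the transition state is early; the per cent of the stretch says where it lies on the way, which is another measure. What do C6-C9 and C1-C5 measure there? 38% of the way along the stretch of the path in which the bonds change, the electronic energy at B3LYP-D3(BJ)/def2-SVP in the gas phase lies 9.2 kcal/mol above the complex of the two partners; C6-C9 measures 2.52 Å (bond order 0.24), C1-C5 measures 2.16 Å (0.40).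

Then C6-C9 and C1-C5 come up once more. 100% of the way along that stretch, the energy lies at -27.9 kcal/mol; C6-C9 measures 1.74 Å (bond order 0.86), C1-C5 measures 1.57 Å (0.97). At 100% of that stretch the path is not yet at its end: the energy there lies 7.8 kcal/mol above the minimum at the product end of the path. The path carries a -35.7 kcal/mol reaction energy in electronic energy between the minima at the two ends of the path at B3LYP-D3(BJ)/def2-SVP in the gas phase. For steps of this kind the more reliable ωB97M-V/def2-TZVP puts the reaction energy about 9 kcal/mol lower than B3LYP-D3(BJ)/def2-SVP does, which would make it about -45 kcal/mol for this step.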